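The forecaster in this case could see the structures of the two partners, the bonds that change, the level, the medium and what was asked; it could see no number from the calculation. The step as drawn is `O1[C@H]2[C@H]([C@H](n3cnc4c(ncnc43)N)O[C:8]2=[CH:5][C:3]1[C@@H](O)C(=O)O)O.[CH:1](=[CH2:9])S(=O)(c1ccccc1)=O>>C([C@H](O)[C@@:3]1([CH2:9][CH:1]S(=O)(c2ccccc2)=O)[CH:5]=[C:8]2O[C@H]([C@@H]([C@@H]2O1)O)n1cnc2c1ncnc2N)(O)=O`. As drawn, the step is an addition of a carbon radical to an alkene bearing an acceptor group. In the substrate, C3 bears a hydroxy acid side chain and a ring oxygen, and C5 stands between C3 and C8, with a double bond joining C5 and C8. In the phenyl vinyl sulfone, C1 bears the sulfonyl group and C9 is the methylene carbon. In the drawn product, C3-C9 is a new bond, C9-C1 falls to a single bond, and C1 is the radical centre beside the sulfonyl group.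

From the structures alone, one would expect the radical at C3 to attack the unsubstituted terminal carbon C9. The forecaster judged this radical to be strongly stabilised as a tertiary, allylic centre beside the ring oxygen. It reasoned that the spin would be spread over C3 and C8 and that the radical would be nucleophilic. Polar charge transfer from this radical to the sulfonyl-bearing alkene should lower the barrier. Against that, the forecaster expected a cost in the delocalisation of the allyl system. The new quaternary centre on the bicyclic framework should add to that cost. The sulfonyl group was expected to stabilise the product radical only modestly, so the step should release less energy than a simple alkyl radical addition would. The forecaster pictured a transition state somewhat later than for a reactive alkyl radical; it expected the forming bond to remain long.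

What the calculation gives can now be set beside this reasoning, item by item. Turning to the numbers, the scale is gas-phase electronic energy, from the partners' complex. A neural network potential named OrbMol v2 provided geometries and energies. The computation gives a barrier of 12.5 kcal/mol; the blind guess of 11.0 kcal/mol for the barrier turned out 1.5 kcal/mol too low. The step as a whole comes with a -9.0 kcal/mol reaction energy, between the minima at either end. The barrier counts from one arrangement and conformer of the partners, and a lower one may exist.

The geometry is best read bond by bond. The alkene of the sulfone shows C9-C1 at 1.32 Å at the start of the path, then C9-C1 measuring 1.36 Å at the saddle point and C9-C1 measuring 1.48 Å at the product end of the path. The carbon chain of the substrate gives C5-C3 measuring 1.39 Å at the path's reactant end, C5-C3 measuring 1.45 Å at the saddle and C5-C3 measuring 1.52 Å at the product end. Next to it stand C8-C5 measuring 1.37 Å at the reactant end, C8-C5 measuring 1.34 Å at the transition state and C8-C5 measuring 1.32 Å at the product end of the path. The new bond appears with C3-C9 measuring 1.55 Å at the product end. Beside that stands C3-C9 measuring 2.19 Å in the transition structure; the forecast of 2.27 Å for C3-C9 proved 0.08 Å too long. The potential was built to copy ωB97M-V with def2-TZVPD. The drawing leaves out a hydrogen bond from a hydroxyl hydrogen of the substrate to a sulfonyl oxygen of the phenyl vinyl sulfone, present at all three points.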